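Read off the drawing, `CC(=O)O[C:5]1=[CH:1][CH:2]=[CH:4][C@H:8]1[SiH:3](C)C>>CC(=O)O[C@:5]1([SiH:3](C)C)[CH:1]=[CH:2][CH:4]=[CH:8]1`: in the reactant C8 carries one hydrogen and the dimethylsilyl group, attached through Si3, and its ring neighbour C5 carries the acetoxy group, attached through oxygen. C1, C2 and C4 each carry one hydrogen and nothing else, on both sides of the arrow. Si3 keeps its own hydrogen and its two methyl groups on both sides as well.

Note for later, walk the ring to keep the labels straight: C5, C1, C2, C4, C8 and back to C5, five carbons in all. In the reactant the double bonds are C5-C1 and C2-C4, so C8 is the one ring carbon with no double bond. In the product that role belongs to C5, which holds the acetoxy group and the dimethylsilyl group on one carbon. C8 keeps its hydrogen and has lost the silyl group.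

What has to happen to get from one drawing to the other? Silicon changes carbon: the Si3-C5 bond forms and the Si3-C8 bond breaks. C5 and C8 are direct neighbours in the ring, so the silyl group ends up one ring position along. The double bonds have to shift too. C5-C1 drops to a single bond and C1-C2 rises to a double bond; C2-C4 drops to a single bond and C8-C4 rises to a double bond. The product is again a ring of five carbons with two double bonds, now C1-C2 and C8-C4. Six bonds change in all: one forms, one breaks, four change order.

How high is the saddle point between these two drawings?

Energies are electronic, at B3LYP-D3(BJ)/def2-SVP; the barrier is counted from the minimum at the reactant end of the path; each number in a solvent rests on single points at the gas-phase geometries and is set against the gas phase; 0.5 kcal/mol or less counts as about the same. For this silyl shift the calculation finds a barrier of 16.3 kcal/mol in the gas phase. The conductor-like model raises the barrier by 0.5 kcal/mol in acetonitrile and raises it by 0.3 kcal/mol in toluene: both count as about the same as in the gas phase. Si3 is bound to C8 at one end of the path and to C5 at the other. SMD raises the barrier by 0.3 kcal/mol in acetonitrile and raises it by 0.2 kcal/mol in toluene: both count as about the same as in the gas phase. The conductor-like model and SMD lie within 0.5 kcal/mol of each other in the barrier, for each solvent. The acetoxy group stands on C5 at both ends of the path. Charges are IAO charges. The labelled atoms are the silicon Si3 and the ring carbons C5, C1, C2, C4 and C8, and the bonds that change at them are Si3-C5, Si3-C8, C8-C4, C1-C2, C5-C1 and C2-C4. At the transition state the labelled atoms bear 0.17 e less charge, signs aside, than at the reactant end of the path. Of every 100 steps computed alike whose labelled atoms bear over 0.10 e less charge, signs aside, at the transition state, acetonitrile in the conductor-like model lowers the barrier in 31, leaves it about the same in 35 and raises it in 34: this step is one of the 35 with about the same barrier; in SMD acetonitrile leaves this step's barrier about the same.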